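`C[N+:3](C)([O-:5])[CH2:2][C:1]#[C:9]C1CCCC1>>C[N:3](C)[O:5][C:9](C1CCCC1)=[C:1]=[CH2:2]`

`C[N+:3](C)([O-:5])[CH2:2][C:1]#[C:9]c1ccc(C#N)cc1>>C[N:3](C)[O:5][C:9](c1ccc(C#N)cc1)=[C:1]=[CH2:2]`

As drawn, from left to right, either reaction is a [2,3] shift of propargylamine N-oxides to O-allenyl hydroxylamines.

What stays the same in the cyclopentyl member and the 4-cyanophenyl member is the whole reacting stretch. Each starting molecule is a tertiary amine oxide: N3 carries two methyl groups, the oxygen O5 and the methylene carbon C2, with a formal plus charge on N3 and a formal minus charge on O5. From C2 the chain runs to C1, and C1 is triple-bonded to C9. The atoms that take part are O5, N3, C2, C1 and C9, in that order along the chain.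

In both reactions the bond C9-O5 forms and the bond C2-N3 breaks. C1-C2 rises to a double bond, and the triple bond between C9 and C1 is drawn as a double bond on the product side. The formal charges are gone from the drawn products.

The one group that is changed stands on C9, the atom that gains the new bond to O5. In the cyclopentyl member it is a saturated ring of five carbons, joined through one ring carbon. In the 4-cyanophenyl member it is a benzene ring with a cyano group on the ring position opposite the point of attachment.

Each product is an allene: C2 is the terminal methylene, C1 the central carbon and C9 the other end, which bears the changed group and O5. N3 stays on O5 with its two methyl groups, which makes the product a hydroxylamine.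

A barrier means, for both members, the height above the reactant at its lowest located minimum; every barrier below is an electronic energy in the gas phase; each structure is the one optimised at B3LYP-D3(BJ)/def2-SVP, whatever the level of its energy; a gap is called only where it is larger than 1.0 kcal/mol.

The cyclopentyl member's barrier stands at 13.1 kcal/mol and the 4-cyanophenyl member's at 11.2 kcal/mol at B3LYP-D3(BJ)/def2-SVP; between the two lies a gap of 1.9 kcal/mol, the 4-cyanophenyl member being the lower.

The barriers at ωB97M-V/def2-TZVP are 22.5 kcal/mol for the cyclopentyl member and 20.0 kcal/mol for the 4-cyanophenyl member; the 4-cyanophenyl member's is the lower by 2.5 kcal/mol.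

The change from B3LYP-D3(BJ)/def2-SVP to ωB97M-V/def2-TZVP moves the cyclopentyl member's barrier by +9.4 kcal/mol and the 4-cyanophenyl member's by +8.8 kcal/mol: the gap (the 4-cyanophenyl member's barrier less the cyclopentyl member's) goes from -1.9 kcal/mol to -2.5 kcal/mol and so moves by 0.6 kcal/mol.

Among 46 counted pairs that 36 reactions of the class form, barriers move by 9.9 kcal/mol in the median, gaps by 0.4 kcal/mol, each taken without its sign; in eight of ten pairs the gap moves by 0.8 kcal/mol at most; taken over the 18 pairs whose gap is called at B3LYP-D3(BJ)/def2-SVP: the same order at ωB97M-V/def2-TZVP in 15, the other order in none, too close to call in 3; this pair is one of those counted.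

Turning to a further pair of the class, carry the gap over from B3LYP-D3(BJ)/def2-SVP to ωB97M-V/def2-TZVP unchanged and allow 0.8 kcal/mol, which covers eight cases of ten; against a gap's 0.4 kcal/mol, a barrier's own median move is 9.9 kcal/mol: twice as much or more; these numbers are on the change of level alone, not on how true either level is.

This pair's gap moves by 0.6 kcal/mol, within the allowance of 0.8 kcal/mol; and the order stands: the lower barrier is the 4-cyanophenyl member's at B3LYP-D3(BJ)/def2-SVP and at ωB97M-V/def2-TZVP.

How often such an estimate holds was counted on some computed cases of the class; for further cases it may hold less often.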